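`Cc1cccc([S@@H+:1][Si-:6](C)C)c1`

In the reactant, sulfur S1 bears an aryl ring, H1 and Si6, while silicon Si6 bears S1 and two methyl groups: `Cc1cccc([S@@H+:1][Si-:6](C)C)c1>>Cc1cccc([S:1][SiH:6](C)C)c1`. The step drawn here, read from left to right, is a shift of a hydrogen from sulfur to silicon in the Lewis adduct of a silylene with a single thiol molecule, the second half of the insertion into the S-H bond, computed in the gas phase. The aryl ring is a benzene ring with a methyl group meta to the carbon attached to S1. The reactant is drawn with a formal positive charge on S1 and a formal negative charge on Si6, and the two charges cancel over the molecule. S1 has three bonds there, all to different groups, and it is drawn with a defined configuration. Si6 also has three bonds, and H1 is attached to S1 alone. The S1-H1 bond breaks and the Si6-H1 bond forms, and the two atoms between which H1 passes are directly bonded to each other. The product carries no formal charges. Its S1 has two bonds, one to the ring carbon and one to Si6. Its Si6 has four bonds, to S1, to the former H1 and to the two methyl carbons. The zero of every barrier is the reactant at its lowest located minimum; nothing was optimised in a solvent model: the gas-phase geometries are kept, and the energy in such a model is computed on them as they are; the level is B3LYP-D3(BJ)/def2-SVP throughout, and the kind of energy is electronic. This step has a barrier of 7.6 kcal/mol in the gas phase and one of 9.6 kcal/mol in a conductor-like polarizable continuum model of toluene: a change of +2.0 kcal/mol. In the class as counted, 141 steps, this change of medium moves the barrier by +2.0 kcal/mol in the median; +1.5 kcal/mol to +2.4 kcal/mol covers eight of ten steps; this step belongs to those counted and lies within that span. If a further step of this class is in question, its barrier in the gas phase plus 2.0 kcal/mol stands for the one in the conductor-like model of toluene; the margin on that is 0.5 kcal/mol, the span's greatest distance from the median; the margin is on the shift alone, not on how true the continuum model is. Put to this step, the rule gives 7.6 kcal/mol plus 2.0 kcal/mol, or 9.6 kcal/mol: to the tenth the barrier computed in the conductor-like model of toluene; the barrier in the gas phase, left as it is, lies 2.0 kcal/mol from the value computed in the conductor-like model of toluene.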